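`N(C(c1nc(C(C)C)n2ccccc21)=O)[CH2:5][C:1]1([OH:6])[CH2:2][CH2:4][N:7]([CH2:3]C2CCOCC2)[CH2:9][CH2:8]1`

I start at the ring C8-C9-N7-C4-C2-C1, the part that moves. Here is the whole molecule: `N(C(c1nc(C(C)C)n2ccccc21)=O)[CH2:5][C:1]1([OH:6])[CH2:2][CH2:4][N:7]([CH2:3]C2CCOCC2)[CH2:9][CH2:8]1`. Start and end are drawn alike, with no bond made or broken. Only the shape can differ. I walk round the ring. N7 and C1 face each other across it, and the methylene pairs C2 and C4 on one side and C8 and C9 on the other join them. The step is a piperidine ring moving out of its chair. Now I look at what hangs on it. N7 carries C3, a methylene leading to an oxane ring, joined at the carbon opposite that ring's oxygen. C1 carries two groups, the hydroxyl oxygen O6 and the methylene C5. C5 leads to an amide nitrogen, then to a carbonyl. The carbonyl sits on an imidazole ring fused to a pyridine ring, and the imidazole ring also bears an isopropyl group. Behind both energies and geometries stands a neural network potential named OrbMol v2. The drawing leaves me with questions. Which way does each group on N7 and C1 point in the chair? Where does the ring go from there? Does its pucker change on the way? Does the geometry at N7 change too? How high is the climb, and where does the end sit against the start? Is this chair the lower one? I take the shape first. In the chair, C3 on N7 is axial, C5 on C1 is equatorial and O6 on C1 is axial. The ring begins as a chair and finishes as a boat-like form. The total pucker of the ring reads 0.54 Å at the saddle, against 0.54 Å in the chair and 0.72 Å in the boat-like form. I turn to the nitrogen. The sum of the three bond angles at N7 moves from about 335° through 339° at the saddle to about 335°. Now I turn to the energies. The scale is gas-phase electronic energy, from the starting minimum. I read a barrier of 7.4 kcal/mol. The path was followed from one starting conformer. I also note a return barrier of 5.7 kcal/mol. The end lies 1.7 kcal/mol above the start. The potential approximates ωB97M-V with def2-TZVPD. I come back to my last question. Whether this chair is the lower of the two was not computed. The opposite chair lies beyond this step and was not calculated.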